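The question is which bonds change in `C=[C:9]1[O:3][CH2:1]O[N:2]1C>>C[N:2]1O[CH2:1]1.C=[C:9]=[O:3]`, what barrier the step has in two kinds of calculation, and what to allow for on a next step of its class. As drawn, C9 carries an exocyclic methylene group, N2 carries a methyl group, and C1 is a ring methylene carbon. This step is classed by the bonds that change in it: a carbon-nitrogen bond forms, a carbon-nitrogen bond breaks, a carbon-oxygen bond breaks and a carbon-oxygen single bond becomes a double bond; the other members are steps that start from one molecule, taken from two public data sets and computed anew, that share this pattern. In the steps of one class the same bonds change and the same ones share an atom; the members have at most 10 non-hydrogen atoms. The reactant `C=[C:9]1[O:3][CH2:1]O[N:2]1C` is a single molecule with a five-membered ring, which runs from C9 through O3, C1, an unlabelled oxygen and N2 back to C9. C9 stands between O3 and N2, and C1 stands between O3 and the unlabelled oxygen. Two bonds break: C1-O3 and N2-C9. These two breaks open the ring and part the molecule into two fragments. C1-N2 forms, joining two atoms that share no bond in the reactant. C9-O3 rises to a double bond. At the saddle point the reacting atoms C1, N2, C9 and O3 form a ring of four atoms. New in the product `C[N:2]1[CH2:1]O1` is a three-membered ring of N2, C1 and the oxygen. New in the product `C=[C:9]=[O:3]` is a carbon, C9, with two double bonds, one of them to O3. Barriers from the minimum at the reactant end of the path, in electronic energy, in the gas phase, on geometries optimised at B3LYP-D3(BJ)/def2-SVP. 68.2 kcal/mol at B3LYP/def2-SVP, 67.7 kcal/mol at B3LYP-D3(BJ)/def2-SVP: this step's barrier moves by -0.5 kcal/mol between the two. Eight of ten of the 128 steps of its class computed alike show a move between -2.0 kcal/mol and -0.4 kcal/mol, with a median of -0.9 kcal/mol: this step lies inside that span. The class moves by -0.9 kcal/mol in the median, by less than its allowance; on a single step the median may help or not; the barrier at B3LYP-D3(BJ)/def2-SVP of a next step computed alike is estimated by its barrier at B3LYP/def2-SVP with the class's median added, give or take 1.1 kcal/mol: of the steps counted, eight of ten or more bear that out. This step's own two misses: 0.5 kcal/mol with nothing added, 0.4 kcal/mol with the median added (67.3 kcal/mol against 67.7 kcal/mol); the second is within the allowance. This step is one of the 128 steps counted.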